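Seen as structures alone, the reaction is `C[C@:10](Oc1ccccc1)([N@H+:2]1C[C@@H](N/N=C/c2ccc(-c3ccn[nH]3)o2)C[C@@H](C(=O)O)C1)[O-:3].[nH:7]1cccc[c:11]1=[O:8]>>C(/c1ccc(o1)-c1ccn[nH]1)=N\N[C@H]1C[C@@H](C(O)=O)C[N:2]([C@@:10](Oc2ccccc2)(C)[OH:3])C1.c1c[n:7][c:11]([OH:8])cc1`. In kind, the step is a proton relay by way of 2-pyridone which converts a zwitterionic tetrahedral adduct into the neutral form.

The forecaster pictured two protons moving within one cycle of atoms. The forecaster reasoned that N7 of the pyridone would hand H7 to O3 and that O8 would take H2 from N2. The forecaster judged O3 to be by far the strongest base present. The phenoxy group on C10 was expected to temper the charge on O3 only a little. The forecaster thought the hydrogen on N7 fairly acidic. The forecaster thought the hydrogen on N2 strongly acidic as well. O8 was expected to become much more basic as its ring lost H7. H7 should therefore move first and should be largely bound to O3 at the transition state. The forecaster pictured O3-H7 there as a hydroxyl bond stretched only slightly. H2 should stay closer to N2 than to O8 and should sit in a short, strong contact with O8. The forecaster reasoned that these contacts between the partners were in place in the reactants. The forecaster assumed that little heavy-atom motion was needed beyond a slight adjustment around C10. The forecaster concluded that this should keep the barrier down. Loss of zero-point energy in the two stretching modes was expected to bring the barrier down further on the free energy scale.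

As drawn, N2 in the substrate carries H2 and a formal positive charge, and O3 carries a formal negative charge. C10 bears a methyl group, a phenoxy group, N2 and O3. In the pyridone, N7 carries H7 and C11 carries O8. Two bonds form and two break: O3-H7 and H2-O8 form, while N2-H2 and N7-H7 break. In the products N2 is neutral, O3 is a hydroxyl oxygen, and O8 is the hydroxyl oxygen on the ring. The rest of the substrate, with its carboxylic acid group and the side chain on its ring, is drawn alike on both sides of the arrow.

The neural network potential OrbMol v2 gave both geometries and energies. For the energies, numbers mean gas-phase free energy (1 atm, 298 K, low modes after Grimme), counted from the minimum on the reactant side; in that minimum the molecules lie together as one complex. The step comes out with a -3.1 kcal/mol reaction energy, from start to end of the path, where the products remain together as one complex. The saddle point gives a 1.2 kcal/mol barrier. The blind guess of 3.0 kcal/mol for the barrier turned out 1.8 kcal/mol too high. The start is one located arrangement of the partners, in one conformer, which need not be the lowest.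

The geometries come next. In the reactants the calculation returns N2-H2 at 1.04 Å at the start of the path and N7-H7 at 1.05 Å at the start of the path. The products show O3-H7 measuring 0.99 Å at the product end of the path and H2-O8 at 1.00 Å in the path's last minimum. N7-H7 at the saddle point, 1.33 Å, is longer than N2-H2, 1.09 Å. GFN2-xTB yielded the Wiberg bond orders. The two nitrogen-hydrogen bonds carry N2-H2 with a bond order of 0.71 at the transition state and N7-H7 with a bond order of 0.37. The two oxygen-hydrogen bonds carry O3-H7 with a bond order of 0.49 and H2-O8 with a bond order of 0.17. Around C10 the structure has C10-O3 with a bond order of 1.16 and N2-C10 with a bond order of 0.79. The pyridone ring contributes O8-C11 with a bond order of 1.38.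

The calculation places O3-H7 at 1.17 Å at the transition state. On this length, the forecast of 1.10 Å for O3-H7 proved 0.07 Å too short. At O8 the structure has an H2-O8 distance of 1.52 Å at the saddle point, and the guess of 1.40 Å for H2-O8 proved 0.12 Å too short. The potential was fitted to ωB97M-V in def2-TZVPD. A shift fitted to DFT on like steps lowered the energy of the saddle point by three tenths of a kcal/mol.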